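What sits on the reacting atoms in `COC[C@@H:6]1[CH:1]=[CH:4][CH2:9][O:7][C:3]1=O>>COC/[CH:6]=[CH:1]\[CH:4]=[CH2:9].O=[C:3]=[O:7]`? C6 is a ring carbon with one hydrogen and a methoxymethyl group, and it is the one stereocentre of the reactant. Its two ring neighbours are C1, a carbon of the ring's double bond, and C3, the carbonyl carbon of the ester group.

What makes up the rest of the ring? C1 is doubly bonded to C4, and C4 is joined to C9, a methylene carbon. C9 carries the ester oxygen O7, and O7 is joined to C3. The ring therefore has six atoms: C6, C1, C4, C9, O7 and C3. The carbonyl oxygen on C3 stands outside it.

Which atoms depart as a small molecule? C3, O7 and the carbonyl oxygen are the three atoms of carbon dioxide, the second product as drawn. For this unit to come free, C3 has to part from C6 and O7 has to part from C9. So C6-C3 breaks and C9-O7 breaks: two bonds break, and the ring opens. In the same step, O7-C3 rises to a double bond.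

What becomes of the four remaining carbons? C6, C1, C4 and C9 stay joined as a chain. C6-C1 rises to a double bond, C4-C9 rises to a double bond, and C1-C4 drops to a single bond. The product is the diene `[CH2:9]=[CH:4]/[CH:1]=[CH:6]\COC`, with the methoxymethyl group on C6 at one terminus and a methylene end at C9. C6 is a stereocentre no longer, and the drawn double bond at C6 is cis, with the methoxymethyl group and C4 on the same side. The methoxymethyl group keeps all its own bonds.

How high is the barrier to this step?

No structure was relaxed in a solvent: each number there rests on single points at the gas-phase geometries and is set against the gas phase; energies are electronic, at B3LYP-D3(BJ)/def2-SVP, the barrier counted from the minimum at the reactant end of the path; 0.5 kcal/mol or less counts as about the same. For the step from `COC[C@@H]1C=CCOC1=O` to the diene and carbon dioxide, the calculation finds a barrier of 42.5 kcal/mol in the gas phase.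

How far does that barrier differ from one setting to another?

With the conductor-like model, acetonitrile lowers the barrier by 2.2 kcal/mol; toluene lowers it by 1.1 kcal/mol. With SMD, acetonitrile lowers the barrier by 1.6 kcal/mol; toluene lowers it by 0.6 kcal/mol. Between the conductor-like model and SMD the barrier differs most for acetonitrile: by 0.6 kcal/mol, SMD's being the higher.

And the charges on the reacting atoms?

By charge is meant the IAO charge. The labelled atoms are the ring atoms C6, C1, C4, C9, O7 and C3 as drawn: at them C6-C3 and C9-O7 break, C6-C1, C4-C9 and O7-C3 rise to double bonds, and C1-C4 drops to a single bond. Signs aside, the labelled atoms bear about as much charge at the transition state as at the reactant end of the path. Take 100 steps computed alike whose labelled atoms bear about as much charge, signs aside, at the transition state: acetonitrile in the conductor-like model lowers the barrier in 51 of them, leaves it about the same in 33 and raises it in 16; this step is among the 51 with the lower barrier; in SMD acetonitrile lowers this step's barrier.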